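In `CC[C:8]#[N+:2][N-:5]C.CCO[C:4](C)=[CH2:3]>>CCO[C@:4]1(C)[N:5](C)[N:2]=[C:8](CC)[CH2:3]1` two bonds have to be made, C8-C3 and N5-C4, and each joins one molecule to the other. The left-hand side holds two molecules. In `CC[C:8]#[N+:2][N-:5]C` the chain of three atoms C8, N2, N5 carries the formal charges: N2 is positive and N5 is negative, while C8 is bonded to N2 by a triple bond. C8 bears an ethyl group, and N5 bears a methyl group. In `CCO[C:4](C)=[CH2:3]` the double bond joins C3, a methylene end, to C4, and C4 bears a methyl group and an ethoxy group. C8-C3 forms at one end of the chain and N5-C4 at the other, so a ring closes. The ring as drawn in `CCO[C@:4]1(C)[N:5](C)[N:2]=[C:8](CC)[CH2:3]1` has five atoms, in the sequence C4, N5, N2, C8, C3, and the formal charges are gone from it. C3-C4 drops to a single bond. C8-N2 is drawn triple on the left and double on the right.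

The step drawn here, read from left to right, is a 1,3-dipolar cycloaddition of a nitrile imine to an alkene.

Two conventions apply to all that comes next. Unless something else is named, barriers are counted from the complex of the two partners and given in electronic energy, in the gas phase, at B3LYP-D3(BJ)/def2-SVP. Bond orders are Wiberg bond orders in the IAO basis.

Where on the path does the transition state lie? The transition state lies at 23% of the stretch of the path in which the bonds change. C8 and C3 are the atoms of one new bond, and N5 and C4 are those of the other, so these two pairs are the ones to look at there. Once 23% of the stretch of the path in which the bonds change lies behind, the electronic energy at B3LYP-D3(BJ)/def2-SVP in the gas phase has come to 11.8 kcal/mol above the complex of the two partners; C8-C3 measures 2.27 Å (bond order 0.26), N5-C4 measures 2.59 Å (0.14).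

How high is the barrier? The calculation arrives at a barrier that comes to 11.8 kcal/mol above the complex of the two partners, in electronic energy at B3LYP-D3(BJ)/def2-SVP in the gas phase. Beside it stands a barrier that comes to 14.4 kcal/mol above the complex of the two partners, in electronic energy at ωB97M-V/def2-TZVP//B3LYP-D3(BJ)/def2-SVP in the gas phase.

What kind of transition state is this, going by the progress of its bonds? Judged by how far the bond changes have come at the transition state, 20% on average (under 40% early, over 60% late), the transition state is early; the per cent of the stretch says where it lies on the way, which is another measure.

Do C8-C3 and N5-C4 change together or one after the other? Along the path C8-C3 changes before N5-C4. The path runs in one stage. At what point of the stretch does each new bond reach the middle of its change? C8-C3 reaches half of its change at 36% of the stretch of the path in which the bonds change, and N5-C4 reaches half of its change at 61% of that stretch.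

The same four atoms, C8, C3, N5 and C4, are the ones to look at in the last point told here. Once 99% of the stretch of the path in which the bonds change lies behind, the electronic energy at B3LYP-D3(BJ)/def2-SVP in the gas phase has come to 40.0 kcal/mol below the complex of the two partners; C8-C3 measures 1.51 Å (bond order 0.99), N5-C4 measures 1.66 Å (0.84). At 99% of that stretch the path is not yet at its end: the energy there lies 15.4 kcal/mol above the minimum at the product end of the path. For the whole step the calculation gives a reaction energy that comes to -55.4 kcal/mol between the minima at the two ends of the path, in electronic energy at B3LYP-D3(BJ)/def2-SVP in the gas phase.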